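Take the two molecules as drawn, `CC(C)[C:8](C)=[C:3]=O` and `FC[CH:2]=[O:5]`. One of them has C8 carrying a methyl group and an isopropyl group; C8 is double-bonded to C3, and C3 is double-bonded to an oxygen. The other has C2 carrying a fluoromethyl group and a hydrogen, and C2 is double-bonded to O5. What has to happen? C8-C2 forms, C3-O5 forms, and C8-C3 and C2-O5 each drop to a single bond. You can follow all of it in one line: `CC(C)[C:8](C)=[C:3]=O.FC[CH:2]=[O:5]>>CC(C)[C@@:8]1(C)[C:3](=O)[O:5][C@H:2]1CF`. The product is a lactone with a four-membered ring.

Where is the fork, then? Both paths make the very same bonds, and they go by the name of their product: the cis lactone `CC(C)[C@@:8]1(C)[C:3](=O)[O:5][C@H:2]1CF` or the trans lactone `CC(C)[C@@:8]1(C)[C:3](=O)[O:5][C@@H:2]1CF`. Compare the two drawings and you will find one difference, the configuration at C2. In both, C2 is bonded to C8, so the fluoromethyl group stands one ring bond away from the methyl group and the isopropyl group.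

What would you expect from the structures alone? From the drawings, the forecaster reasoned that the cis lactone would put the fluoromethyl group on the ring face of the isopropyl group, and that the trans lactone would put it on the face of the methyl group. It reasoned that the fluoromethyl group would have to pass one of the two groups on C8 during ring closure, and that it would prefer the methyl group to the branched isopropyl group. It thought that the two methyls of the isopropyl group would sweep a larger volume near the forming C8-C2 bond. The forecaster expected that the trans lactone path would have the lower barrier. The forecaster also guessed a size for the gap between them, with the contact pictured as eclipsing-like.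

Now the calculation. What follows is electronic energy at ωB97M-V/def2-TZVP on geometries from B3LYP-D3(BJ)/def2-SVP in the gas phase wherever nothing else is named, with each barrier counted from the separated molecules. The blind forecast that the trans lactone path would have the lower barrier holds: the barrier in electronic energy above the separated molecules at ωB97M-V/def2-TZVP//B3LYP-D3(BJ)/def2-SVP in the gas phase on the cis lactone path, 24.7 kcal/mol, is higher than that on the trans lactone path, 23.0 kcal/mol. On the size of the gap, the blind forecast of 1.5 kcal/mol for the gap by which the trans lactone path would lie below the other, both barriers taken in electronic energy above the separated molecules at ωB97M-V/def2-TZVP//B3LYP-D3(BJ)/def2-SVP in the gas phase, came out 0.2 kcal/mol too small, which counts as a hit.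

What stands between the paths, then? The barrier in electronic energy above the separated molecules at ωB97M-V/def2-TZVP//B3LYP-D3(BJ)/def2-SVP in the gas phase of the trans lactone path lies 1.7 kcal/mol below that of the cis lactone path. The trans lactone path is favoured over the cis lactone path, of the paths computed.

Now turn to the saddle points themselves. What do you see at the two forming bonds? The optimised structure shows lengths of 2.16 Å for C8-C2 and 2.00 Å for C3-O5 at the transition state of the cis lactone path. Its counterpart shows lengths of 2.10 Å for C8-C2 and 2.02 Å for C3-O5 at the transition state of the trans lactone path. Where do the two structures part company? C8-C2 at the transition state of the trans lactone path, 2.10 Å, is shorter than that bond at the transition state of the cis lactone path, 2.16 Å.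

A word on terms: by bond order is meant the Wiberg bond order in the IAO basis, at B3LYP-D3(BJ)/def2-SVP. Now compare the progress at the two saddle points: the two paths are about the same in the C3-O5 distance, the mean share of their change in bond order that the two forming bonds have made and the synchronicity, all at the transition state. And where on each path do they stand? The transition state is early in both paths.

What about the products of the two paths? The reaction energy in electronic energy between the separate, relaxed molecules of the two sides at ωB97M-V/def2-TZVP//B3LYP-D3(BJ)/def2-SVP in the gas phase on the trans lactone path, -37.7 kcal/mol, is lower than that on the cis lactone path, -36.6 kcal/mol. Set one last pair beside the barriers above for yourself: the barrier in electronic energy above the separated molecules at B3LYP-D3(BJ)/def2-SVP in the gas phase on the trans lactone path, 19.2 kcal/mol, is lower than that on the cis lactone path, 20.5 kcal/mol.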